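Which bonds, named by their atom labels, have to be made and broken in `COCc1cccc([C:10]2=[CH:1][C:7](=[O:5])[C:6](=[O:4])[O:3]2)c1>>COCc1cccc([C:10]([CH:1]=[C:7]=[O:5])=[O:3])c1.[C-:6]#[O+:4]`?

The step drawn here, read from left to right, is a loss of carbon monoxide from a furan-2,3-dione to an alpha-oxoketene.

Two bonds break: O3-C6 and C6-C7. Both of them end at C6. No pair of atoms that stands apart on the reactant side is joined by a new bond on the product side.

What is the molecule on the reactant side? In `COCc1cccc([C:10]2=[CH:1][C:7](=[O:5])[C:6](=[O:4])[O:3]2)c1`, a five-membered ring holds four carbons and one oxygen. O3 is that ring oxygen, and it is bonded to C6 and C10. C6 is a carbonyl carbon with O4, and its other ring neighbour, C7, is a carbonyl carbon with O5.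

What are the two molecules on the product side? The smaller one, `[C-:6]#[O+:4]`, consists of C6 and O4, and C6-O4, a double bond in the ring, is a triple bond here. The other, `COCc1cccc([C:10](=[O:3])[CH:1]=[C:7]=[O:5])c1`, is an open chain: O3 is now the carbonyl oxygen on C10, and C1, C7 and O5 form the ketene end.

Which bonds among the remaining atoms change as drawn? O3-C10 rises to a double bond. C7-C1 rises to a double bond. C1-C10 drops to a single bond.

What sits at the reacting atoms? C1 carries one hydrogen. C10 carries a phenyl ring, and that ring has a methoxymethyl group in the meta position.

The class is one in which one molecule becomes two; the geometries, the harmonic frequencies and the energies all come from one level, B3LYP-D3(BJ)/def2-SVP in the gas phase; a reaction energy here is the product side's energy less the reactant side's, taken between the separate, relaxed molecules of the two sides. This step's reaction energy: 22.6 kcal/mol in electronic energy, 18.2 kcal/mol with zero-point energy; the correction is -4.4 kcal/mol. Zero-point energy is what vibrations hold even at absolute zero; two molecules made from one have fewer vibrations together than the one had. Over 8,144 computed steps of every class in which one molecule becomes two (up to 24 non-hydrogen atoms), the median correction is -3.8 kcal/mol, four in five from -5.0 kcal/mol to -2.4 kcal/mol; where no class is known, take 3.8 kcal/mol off the electronic reaction energy and keep a margin of 1.4 kcal/mol. -4.3 kcal/mol is the median correction of 350 counted steps of this one class; four in five of them lie from -4.5 kcal/mol to -3.9 kcal/mol; this step's own correction lies inside that range. Knowing the class sharpens the estimate: take 4.3 kcal/mol off the electronic reaction energy of a further step to reach the one with zero-point energy, margin 0.4 kcal/mol, that range's farthest reach from its median; both margins are on the correction between the two kinds of energy, neither on the level's own error. For this step the count of molecules alone leads to 18.8 kcal/mol, the calculation to 18.2 kcal/mol: a gap of 0.6 kcal/mol, inside the count's margin of 1.4 kcal/mol. The class's rule yields 22.6 kcal/mol less 4.3 kcal/mol, that is 18.3 kcal/mol, and leaves 0.1 kcal/mol to the computed 18.2 kcal/mol: inside the class's margin of 0.4 kcal/mol; the nearer estimate is the class's. With the geometries unchanged, a better level, ωB97M-V/def2-TZVP, gives this step an electronic reaction energy of +14.5 kcal/mol.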